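`CCC(=O)[c:11]1[cH:3][cH:1][cH:6][c:7]([O:10][CH2:12][CH:2]=[CH2:8])[cH:4]1`

Reacting atoms first. C4 is a ring CH with C7 on one side and C11 on the other. C7 carries the ether oxygen O10, and C11 carries the propanoyl group. From O10 hangs the allyl chain C12, C2, C8, with a terminal double bond C2-C8.

The reaction as drawn: `CCC(=O)[c:11]1[cH:3][cH:1][cH:6][c:7]([O:10][CH2:12][CH:2]=[CH2:8])[cH:4]1>>CCC(=O)[C:11]1=[CH:3][CH:1]=[CH:6][C:7](=[O:10])[C@H:4]1[CH2:8][CH:2]=[CH2:12]`.

The step drawn here, read from left to right, is a Claisen-type [3,3]-sigmatropic rearrangement of an allyl vinyl or allyl aryl ether, sulfide or amine.

Reading the labels across the arrow: C4-C8 forms and O10-C12 breaks. C7-O10 rises to a double bond, so C7 ends up a ketone carbon, and C4 becomes a tetrahedral CH carrying the chain through C8. C12-C2 rises to a double bond and C2-C8 drops to a single bond. In the ring, C4-C7, C6-C7, C11-C4 and C1-C3 drop to single bonds, and C3-C11 and C6-C1 rise to double bonds.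

The forecaster reasoned that the main cost would be giving up the benzene ring, and that the new carbonyl at C7 would repay only part of it. The forecaster expected the propanoyl group on C11 to add slightly to the barrier. The forecaster reasoned that O10-C12 cleavage would run ahead, because breaking the ether bond should be easier than forcing C4 out of planarity. The forecaster argued that C4 would pyramidalize only late and that the product would lie above the reactant; that should make the transition state late. The forecaster pictured a single event with one transition state and no intermediate, so the path would run in one stage.

Now the path itself. Energies are given in electronic energy at B3LYP-D3(BJ)/def2-SVP in the gas phase and a barrier is counted from the minimum at the reactant end of the path, unless something else is named. The bond orders are of Wiberg's kind, in the IAO basis.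

Take C4 and C8, then O10 and C12: 27% into the stretch of the path in which the bonds change, the electronic energy at B3LYP-D3(BJ)/def2-SVP in the gas phase stands at 23.8 kcal/mol above the minimum at the reactant end of the path; C4-C8 is 2.43 Å long (bond order 0.12), O10-C12 is 1.77 Å long (0.67).

Where does the transition state lie? 55% of the stretch of the path in which the bonds change lies before the transition state. Same four atoms there: 55% into the stretch of the path in which the bonds change, the electronic energy at B3LYP-D3(BJ)/def2-SVP in the gas phase stands at 31.8 kcal/mol above the minimum at the reactant end of the path; C4-C8 is 2.18 Å long (bond order 0.37), O10-C12 is 2.11 Å long (0.30). On its position, the blind forecast that the transition state would be late does not hold: early or late is judged here by the bond orders: on average the two forming and breaking bonds have come 54% of their way at the transition state (early under 40%, late over 60%), which makes it central; the place on the way, in per cent of the stretch, is a second measure.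

Do C4-C8 and O10-C12 change together or one after the other? The blind forecast that O10-C12 would change before C4-C8 along the path holds: along the path C4-C8 lags behind O10-C12. O10-C12 has made half of its change by 42% of the stretch of the path in which the bonds change, and C4-C8 has made half of its change by 62% of that stretch.

The blind forecast that the path would run in one stage holds: the path has a single stage.

How high is the barrier? With the second functional, the calculation gives a 37.8 kcal/mol barrier in electronic energy above the minimum at the reactant end of the path at ωB97M-V/def2-TZVP//B3LYP-D3(BJ)/def2-SVP in the gas phase. The path's own figure is a 31.8 kcal/mol barrier in electronic energy above the minimum at the reactant end of the path at B3LYP-D3(BJ)/def2-SVP in the gas phase. The blind forecast of 32.0 kcal/mol for the barrier in electronic energy above the minimum at the reactant end of the path at B3LYP-D3(BJ)/def2-SVP in the gas phase came out 0.2 kcal/mol too high, which counts as a hit.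

The path goes on beyond the point at 55% of the stretch of the path in which the bonds change: the energy there is still 21.2 kcal/mol above the minimum at the product end of the path. For the whole step the calculation finds a reaction energy that comes to 10.6 kcal/mol in electronic energy between the minima at the two ends of the path at B3LYP-D3(BJ)/def2-SVP in the gas phase.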